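`CC[C:9]1([Cl:1])[N:4]=[N:6]1>>CC[C:9][Cl:1].[N:4]#[N:6]`

`FC(F)(F)OC[C:9]1([Cl:1])[N:4]=[N:6]1>>FC(F)(F)OC[C:9][Cl:1].[N:4]#[N:6]`

Taken from left to right as drawn, each of the two reactions is a loss of dinitrogen from a diazirine to a carbene.

The methyl member and the trifluoromethoxy member share their reacting core. On the left-hand side each has a three-membered ring made of one carbon and two nitrogens. In the labels that ring is C9, N4 and N6, and C9 also bears the chlorine Cl1 and a side chain. On the right-hand side each reaction has two separate molecules. One is dinitrogen, made of N4 and N6 alone. The other is the carbene, where C9 has Cl1 and the side chain and no bond to nitrogen. C9-N4 and C9-N6 are lost, so the ring is gone, and N4-N6 is a double bond on the left-hand side and a triple bond on the right-hand side.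

The one change between the members lies in the side chain, which begins with a methylene carbon bonded to C9. In the methyl member that carbon carries a methyl group; in the trifluoromethoxy member it carries a trifluoromethoxy group, joined through its oxygen. Each group sits on the carbon next to C9, one atom removed from the atoms whose bonds change, and it has that place on both sides.

Right-hand side less left-hand side, taken between the separate, relaxed molecules of the two sides: that is either member's reaction energy; in the solvent model no structure is relaxed again: reactants and products stand as optimised in the gas phase; which member has the lower, that is the more negative, reaction energy is said only for differences above 1.0 kcal/mol; the four reaction energies are electronic energies, computed at B3LYP-D3(BJ)/def2-SVP.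

In the gas phase the methyl member shows a reaction energy of 14.6 kcal/mol, the trifluoromethoxy member one of 11.7 kcal/mol; the trifluoromethoxy member's reaction energy is the lower of the two, by 2.9 kcal/mol.

For the reaction energy in a conductor-like polarizable continuum model of acetonitrile the calculation returns 12.3 kcal/mol for the methyl member and 9.7 kcal/mol for the trifluoromethoxy member: the trifluoromethoxy member is lower in reaction energy by 2.6 kcal/mol.

On paper, the trifluoromethoxy member's reaction forwards and the methyl member's backwards add up to an exchange, whose energy is the trifluoromethoxy member's reaction energy less the methyl member's.

From the gas phase to the conductor-like model of acetonitrile, -2.3 kcal/mol is the shift of the methyl member's reaction energy and -2.0 kcal/mol that of the trifluoromethoxy member's; the difference reads -2.9 kcal/mol in the gas phase and -2.6 kcal/mol in the conductor-like model of acetonitrile and so changes by 0.3 kcal/mol.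

In this class, where 75 pairs of 57 reactions are counted, a pair's difference changes by a median of 0.3 kcal/mol, against 1.6 kcal/mol for a reaction energy alone, both as sizes; in eight pairs out of ten the change is 0.5 kcal/mol or less; of 55 pairs with a lower member in the gas phase, that member is still the lower in the conductor-like model of acetonitrile in 53, the other one in none, and the call is too close in 2; the pairs counted for the class include this pair.

In the case of one more pair from this class, the difference in the gas phase serves as the estimate in the conductor-like model of acetonitrile, to within 0.5 kcal/mol eight times out of ten; the lower member stays the lower in 53 of 55 pairs that can be ranked; one reaction energy alone shifts by 1.6 kcal/mol in the median, at least double the 0.3 kcal/mol of a difference; what is measured is the change of medium, not the error of the continuum model.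

In this pair the difference changes by 0.3 kcal/mol, within the rule's 0.5 kcal/mol; in the gas phase as in the conductor-like model of acetonitrile, the lower reaction energy belongs to the trifluoromethoxy member.

How often such an estimate holds was counted on some computed cases of the class; for further cases it may hold less often.

With the geometries unchanged, a better level, ωB97M-V/def2-TZVP, gives gas-phase reaction energies of +8.7 kcal/mol for the methyl member and +5.5 kcal/mol for the trifluoromethoxy member.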